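`C[Si](C)(C)C[C@H:4]1[CH:3]=[CH:9][CH2:2][N:5]=[N:6]1`

A trimethylsilylmethyl group stands on C4, a ring carbon bonded to nitrogen, in the step drawn as `C[Si](C)(C)C[C@H:4]1[CH:3]=[CH:9][CH2:2][N:5]=[N:6]1>>C[Si](C)(C)C/[CH:4]=[CH:3]/[CH:9]=[CH2:2].[N:5]#[N:6]`. As drawn, from left to right, this step is a retro-Diels-Alder loss of dinitrogen from a 3,6-dihydropyridazine to a diene.

The reactant is a six-membered ring of four carbons and two nitrogens, read round in the order C4, C3, C9, C2, N5, N6. C4 is bonded to N6 and C3, and it bears one hydrogen and the methylene end of the substituent. The other bond of that methylene runs to a silicon atom carrying three methyl groups, which places silicon one carbon away from C4. C4 is drawn as a stereocentre. C2 is bonded to N5 and C9 and bears two hydrogens and no substituent. The ring holds two double bonds: N5-N6 between the two nitrogens, and C3-C9 between two carbons that each bear one hydrogen.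

Two bonds break in this step, C4-N6 and C2-N5, and with them both links between the ring carbons and the ring nitrogens are lost. The ring opens. C3-C9 drops to a single bond. C4-C3 rises to a double bond, and C9-C2 rises to a double bond. N5-N6 rises to a triple bond. The new species are a free dinitrogen molecule and an open chain in which C4, now bearing one hydrogen and the silylmethyl group, is doubly bonded to C3, trans as drawn, and C2 is a terminal methylene doubly bonded to C9.

Electronic energies in the gas phase, barriers from the reactant at its lowest located minimum; both levels on geometries from B3LYP-D3(BJ)/def2-SVP. -2.6 kcal/mol: by so much this step's barrier moves from B3LYP-D3(BJ)/def2-SVP, 8.0 kcal/mol, to B3LYP-D3(BJ)/def2-TZVP, 5.4 kcal/mol. Eight of ten of the 326 steps of its class computed alike show a move between -2.0 kcal/mol and -1.2 kcal/mol, with a median of -1.7 kcal/mol: this step lies under the lower end of that span. Add the class's median to a barrier at B3LYP-D3(BJ)/def2-SVP: in eight of ten or more of these steps the sum lay within 0.5 kcal/mol of the barrier at B3LYP-D3(BJ)/def2-TZVP; on a next step of the class allow for as much. Tried on this step: 6.3 kcal/mol expected, 5.4 kcal/mol found at B3LYP-D3(BJ)/def2-TZVP: off by 0.9 kcal/mol, outside the allowance.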